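Which bonds have to be made and broken in `C[B:5](C)[CH2:9][C:8](C(F)(F)F)=[O:3]>>C[B:5](C)[O:3][C:8](C(F)(F)F)=[CH2:9]`? B5-O3 forms and B5-C9 breaks. C9-C8 rises to a double bond, and C8-O3 drops to a single bond. These four bonds are the whole change.

What are the two molecules? On the left stands a ketone. C8 is its carbonyl carbon, doubly bonded to O3, and it carries a trifluoromethyl group and the methylene carbon C9. C9 is bonded to the boron atom B5, which carries two methyl groups. On the right stands an alkene. C9 is now its methylene end, doubly bonded to C8, and C8 carries O3 and the same trifluoromethyl group. O3 is bonded to B5, which carries the same two methyl groups.

What kind of step is this?

The step drawn here, read from left to right, is a 1,3-shift of boron from carbon to oxygen in an alpha-boryl ketone.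

What sits on the reacting atoms? Four atoms take part: B5, C9, C8 and O3. B5 bears two methyl groups on both sides of the arrow. C9 bears two hydrogen atoms on both sides. C8 bears the trifluoromethyl group on both sides, so three fluorine atoms sit on the carbon directly next to C8. O3 has C8 as its one neighbour in the ketone, and C8 and B5 as its two neighbours in the alkene.

Does anything enter or leave? Both structures hold the same atoms, so one molecule goes in and one comes out. Neither structure carries a formal charge. B5 has three neighbours on each side: the two methyl carbons and one atom of the chain C9, C8, O3. On the left that atom is C9, and on the right it is O3. The boron atom thus changes places between the two ends of a chain of three atoms, while C8 in the middle keeps its three neighbours.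

Where, on the path from the ketone to the alkene, does the saddle point lie?

At B3LYP-D3(BJ)/def2-SVP in the gas phase: electronic energies, counted from the minimum at the reactant end of the path; a bond's progress is the share made of its change in Wiberg bond order between the path's two ends. 16.5 kcal/mol up to the saddle point, -19.6 kcal/mol from end to end of the path. The saddle point in numbers: B5-O3 1.63 Å (bond order 0.65) and B5-C9 1.85 Å (bond order 0.58).

The 32 steps of its class, computed alike, have a median of 52% for how far the two forming and breaking bonds have come at the saddle point, and eight of ten lie between 50% and 54%; here it is 46% on the mean: this step lies under the lower end of that span. Cut in two at their median reaction energy, -14.0 kcal/mol, these steps stand so: the more downhill half has its saddle points at a median of 51%, the other half at 52%: within a point of each other: in this class the two halves do not part; this step is of the more downhill half. Its class beside two others computed alike, in the order of their median reaction energies; each gives that median and the median of how far the bonds have come at the saddle points: 57 steps of the kind a 1,3-dipolar cycloaddition of an azomethine imine to an alkyne: -58.7 kcal/mol, 24%; this step's own class, 32 steps: -14.0 kcal/mol, 52%; 48 steps of the kind a Nazarov cyclisation: -4.2 kcal/mol, 43%. A next step of this step's class has 2 points to allow for around the class's median: eight of ten or more of its steps keep within that.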